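`Cl[C:1]1=[CH:8]C[CH:7]=[CH:3]1.CC[C:5](C)=[S:9]`

One group differs between the two reactions: the ethyl group on C5 of the sulfur partner is replaced by an oxazol-2-yl group, and the methyl group beside it on C5 stays. The ethyl member is drawn as `Cl[C:1]1=[CH:8]C[CH:7]=[CH:3]1.CC[C:5](C)=[S:9]>>CC[C@@:5]1(C)[C@@H:7]2C[C@@H:8]([C:1](Cl)=[CH:3]2)[S:9]1`, the oxazol-2-yl member as `Cl[C:1]1=[CH:8]C[CH:7]=[CH:3]1.C[C:5](c1ncco1)=[S:9]>>C[C@:5]1(c2ncco2)[C@@H:7]2C[C@@H:8]([C:1](Cl)=[CH:3]2)[S:9]1`.

Each starts from the diene `Cl[C:1]1=[CH:8]C[CH:7]=[CH:3]1`, whose ends C7 and C8 take up the carbon-sulfur double bond. Two bonds form, C7-C5 and C8-S9. C5-S9 drops to a single bond, C7-C3 and C1-C8 drop to single bonds, and C3-C1 rises to a double bond. The changed group sits directly on an atom that gets a new bond.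

What does the exchange do to the barrier? The level is ωB97M-V/def2-TZVP//B3LYP-D3(BJ)/def2-SVP in the gas phase, the energies are given in electronic energy and a barrier is counted from the separated molecules, unless something else is named. In the calculation, going from the ethyl member to the oxazol-2-yl member lowers the barrier in electronic energy above the separated molecules at ωB97M-V/def2-TZVP//B3LYP-D3(BJ)/def2-SVP in the gas phase by 3.7 kcal/mol, from 10.0 kcal/mol to 6.3 kcal/mol.

What does each transition state look like? For each member the calculation finds an endo arrangement, with the reacting atoms in a ring of six atoms. How far the bonds have moved there is the next question, and by bond order is meant the Wiberg bond order in the IAO basis, at B3LYP-D3(BJ)/def2-SVP.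

The changed group stands on C5. The bond to ask about next is C7-C5, the new bond at that atom. How far has it come? The share of its change in bond order that C7-C5 has made at the transition state of the oxazol-2-yl member, 31%, is smaller than that at the transition state of the ethyl member, 37%.

At the other end of the partner stands S9, which bonds to C8. How far has C8-S9 come? The share of its change in bond order that C8-S9 has made at the transition state of the oxazol-2-yl member, 46%, is larger than that at the transition state of the ethyl member, 35%. Side by side, at the transition state of the ethyl member, C7-C5 and C8-S9 are about equally far along.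

How evenly do the two bonds change in each member? The synchronicity at the transition state of the oxazol-2-yl member, 0.81, is smaller than that at the transition state of the ethyl member, 0.98. And how far has the pair come as a whole? The mean share of their change in bond order that the two forming bonds have made at the transition state of the ethyl member, 36%, and that at the transition state of the oxazol-2-yl member, 39%, are about the same. Where on the path do these saddle points stand? The transition state is early in both members.

Where does the step end? The ethyl member closes to `CC[C@:5]1(C)[S:9][C@H:8]2C[C@@H:7]1[CH:3]=[C:1]2Cl`, the oxazol-2-yl member to `C[C@@:5]1(c2ncco2)[S:9][C@H:8]2C[C@@H:7]1[CH:3]=[C:1]2Cl`, each with C3-C1 as the ring double bond at the chlorine. For these two products, the reaction energy in electronic energy between the separate, relaxed molecules of the two sides at ωB97M-V/def2-TZVP//B3LYP-D3(BJ)/def2-SVP in the gas phase for the ethyl member, -29.0 kcal/mol, and that for the oxazol-2-yl member, -28.9 kcal/mol, are about the same.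

The barriers have a second reading as well, in which the barrier in electronic energy above the separated molecules at B3LYP-D3(BJ)/def2-SVP in the gas phase for the ethyl member, 4.3 kcal/mol, is higher than that for the oxazol-2-yl member, 1.7 kcal/mol.

Does the progress of C8-S9 go along with the barrier in this pair? In this pair the lower barrier in electronic energy above the separated molecules at ωB97M-V/def2-TZVP//B3LYP-D3(BJ)/def2-SVP in the gas phase goes with the larger share of its change in bond order that C8-S9 has made at the transition state.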